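Read from the labels of `O=[C:2]=[CH2:9].CS[C:5]#[C:4]C>>CS[C:5]1=[C:4](C)[CH2:9][C:2]1=O`, the bonds to be made are C9-C4 and C2-C5, and the bonds that change their order are C9-C2 and C5-C4.

The step drawn here, read from left to right, is a [2+2] cycloaddition of a ketene with an alkyne to a cyclobutenone.

What is the ketene here? It is `[CH2:9]=[C:2]=O`, the parent molecule with nothing on it beyond its two hydrogens. Those hydrogens sit on C9, a methylene end joined to C2 by a double bond. C2 carries no hydrogen, and it is joined to the oxygen by a double bond as well.

What is the alkyne? It is `C[C:4]#[C:5]SC`, with a triple bond between C5 and C4. C5 carries a methylthio group, attached through its sulfur atom. C4 carries a methyl group. The two alkyne carbons therefore differ: one bears sulfur, the other bears carbon.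

Which atom joins which? The drawn product answers this. The methylene carbon C9 is bonded to C4, the alkyne carbon with the methyl group, so C9-C4 forms there. The carbonyl carbon C2 is bonded to C5, the alkyne carbon with the methylthio group, so C2-C5 forms there. Each end of the ketene's carbon-carbon double bond thus finds one end of the triple bond.

What becomes of the multiple bonds that were there already? C9-C2 drops to a single bond. C5-C4 goes from a triple bond to a double bond. The carbon-oxygen double bond is drawn the same on both sides, and no atom leaves either molecule.

What does the product look like? It is `CS[C:5]1=[C:4](C)[CH2:9][C:2]1=O`, and its ring holds four carbons, in the sequence C2, C9, C4, C5. C2 is the ring's carbonyl carbon, and C9 keeps its two hydrogens as the ring's methylene group. C4 and C5 are the two ends of the ring's double bond, with the methyl group on C4 and the methylthio group on C5. The sulfur-bearing carbon C5 is therefore the direct neighbour of the carbonyl carbon C2, and the methyl-bearing carbon C4 is the direct neighbour of the methylene group.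

At B3LYP-D3(BJ)/def2-SVP in the gas phase: electronic energies, counted from the complex of the two partners; a bond's progress is the share made of its change in Wiberg bond order between the path's two ends.

The barrier comes to 25.9 kcal/mol, the reaction energy to -38.3 kcal/mol.

At the saddle point C9-C4 measures 2.55 Å (bond order 0.25) and C2-C5 measures 1.69 Å (bond order 0.63).

On the mean the two forming bonds have come 44% of their way at the saddle point; the 44 steps of its class computed alike show a median of 42%, eight of ten between 29% and 46%: this step lies inside that span.

Cut in two at their median reaction energy, -40.1 kcal/mol, these steps part so: the more downhill half has its saddle points at a median of 36%, the other half at 45%: in this class the bonds have come less far at the saddle points of the more downhill steps; this step is of the less downhill half.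

Its class beside two others computed alike, in the order of their median reaction energies; each gives that median and the median of how far the bonds have come at the saddle points: this step's class, 44 steps: -40.1 kcal/mol, 42%; a Diels-Alder reaction of a 2-pyrone with an alkene, 55 steps: -13.9 kcal/mol, 40%; a 1,3-silyl shift of an allylsilane, 151 steps: +4.1 kcal/mol, 51%.

In 0 of every 100 steps of this step's class the bond that stands in C9-C4's place is further along at the saddle point than the one in C2-C5's, in 98 the other way round; in 2 the two are level or no call can be made; in this step C2-C5 is the further along.

Within 13 points of the median of this step's class: there lie eight of ten or more of its steps, and so much a next step of the class has to allow for; less far the more downhill that next step is. At the more reliable ωB97M-V/def2-TZVP the median reaction energy for the Diels-Alder reaction of a 2-pyrone with an alkene would be about -21 kcal/mol in place of -13.9 kcal/mol.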